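Drawn structures first: `c1(N(C[CH:6]=[CH2:3])C(=O)C2CC2)cc(S(=O)(=O)NC2CCCC2)cc(-c2[nH]c(=O)sc2)[c:4]1>>c1([nH]c(cs1)-c1[c:4]2[CH2:3][CH:6]CN(C(=O)C3CC3)c2cc(c1)S(=O)(=O)NC1CCCC1)=O`.

The radical centre C4 is a ring carbon of the arene. One neighbour of C4 carries the amide nitrogen, and the other carries the five-membered ring with sulfur and nitrogen in it. The cyclopentyl sulfonamide stands across the arene from C4. The amide nitrogen also holds the cyclopropyl carbonyl group and the allyl group, whose inner alkene carbon is C6 and whose terminal methylene is C3. C3 carries two hydrogens and no other substituent; C6 carries one hydrogen and the methylene on nitrogen.

The step is an attack of an aryl radical on an allyl group that closes a six-membered ring.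

C3-C4 forms, and C3-C6 becomes single. As drawn, the unpaired electron sits on C4 in the reactant and on C6 in the product.

Open questions: how close are C3 and C4 in the transition structure, and how much has C3-C6 stretched there? What does the climb cost, and what does the step give back?

In the reactant, the double bond shows C3-C6 at 1.33 Å in the path's first minimum. The saddle point has C3-C4 measuring 2.34 Å in the transition structure, alongside C3-C6 at 1.35 Å at the saddle. The product has a C3-C4 distance of 1.51 Å at the path's end and C3-C6 at 1.49 Å at the product end of the path.

Now the energies. The energies and coordinates were produced by the neural network potential OrbMol v2. Note for later: gas-phase electronic energy is meant, measured from the minimum at the start of the path. This step has a barrier that comes to 5.1 kcal/mol. On the balance of the two sides, the calculation finds a reaction energy of -37.0 kcal/mol from the first minimum to the last. The barrier rests on a single initial conformer. The potential imitates ωB97M-V in def2-TZVPD.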